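Groups on the reacting atoms, read straight off the drawing: `COc1cccc(/[N:2]=[CH:5]/[O:7][c:9]2ccccc2)c1>>COc1cccc([N:2]([CH:5]=[O:7])[c:9]2ccccc2)c1`. As drawn, from left to right, this step is a Chapman rearrangement. On the left, N2 carries a benzene ring with a methoxy group meta to N2, and N2 is double-bonded to C5. C5 bears one hydrogen and a single bond to O7. O7 links C5 to C9, the ring carbon of an unsubstituted phenyl group. Both ring carbons next to C9 carry hydrogen, as do both ring carbons next to the one on N2. The molecule is neutral, with no formal charge on any atom, and the product is an isomer of it. On the right, N2 bears three groups: the methoxy-substituted ring, the phenyl group through C9, and a formyl group through C5. The formyl group is C5 with its hydrogen, double-bonded to O7. C9 passes from O7 to N2, the two atoms on C5 other than hydrogen. C9-O7 breaks and C9-N2 forms. O7-C5 rises to a double bond and C5-N2 drops to a single bond. No structure was relaxed in a solvent model: each such model acts on the gas-phase geometries as they are; every barrier here is an electronic energy at B3LYP-D3(BJ)/def2-SVP; as its zero a barrier has the reactant at its lowest located minimum. For this step a barrier of 44.1 kcal/mol in the gas phase stands beside one of 42.1 kcal/mol in a conductor-like polarizable continuum model of acetonitrile; that makes a shift of -2.0 kcal/mol. Among the steps counted for the class, 151 in all, eight of ten shifts lie from -3.5 kcal/mol to -1.1 kcal/mol, around a median of -2.1 kcal/mol; this step belongs to those counted and lies within that span. Should a further step of the class come up, its barrier in the gas phase less 2.1 kcal/mol stands for the one in the conductor-like model of acetonitrile, the margin being 1.4 kcal/mol, the farthest that the span runs from its median; such a margin leaves the continuum model's own error aside; the margin of this class is larger than half of its median shift (1.4 kcal/mol against 2.1 kcal/mol): in eight of ten counted steps the barrier shifts the same way, by -3.5 kcal/mol at one end and -1.1 kcal/mol at the other. Worked through for this step, 44.1 kcal/mol less 2.1 kcal/mol equals 42.0 kcal/mol; in the conductor-like model of acetonitrile the calculation finds 42.1 kcal/mol; the two lie 0.1 kcal/mol apart, inside the margin; the barrier in the gas phase, left as it is, lies 2.0 kcal/mol from the value computed in the conductor-like model of acetonitrile.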